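`[O:2]=[CH2:5].C[C:7]([OH:10])([NH2:8])[CH2:3]N`

C5-C3 and O2-H10 have to be made and C3-C7 and H10-O10 broken in `[O:2]=[CH2:5].C[C:7]([OH:10])([NH2:8])[CH2:3]N>>C[C:7](=[O:10])[NH2:8].N[CH2:3][CH2:5][OH:2]`: what happens at these atoms, and how far does the barrier of this step differ between two kinds of calculation?

The steps classed with this one are steps that start from two molecules, taken from a public data set and computed anew; they share one pattern of bonds with it: a carbon-carbon bond forms, a hydrogen-oxygen bond forms, a carbon-carbon bond breaks, a hydrogen-oxygen bond breaks, a carbon-oxygen single bond becomes a double bond and a carbon-oxygen double bond becomes a single bond. The sorting looks at the changing bonds and at which of them share an atom, at nothing beyond in the molecules; the members hold up to 10 non-hydrogen atoms.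

One molecule is formaldehyde, with C5 as its carbon, double-bonded to O2 and carrying two hydrogens. The other has a saturated carbon, C7, that carries four groups: a methyl group, the amino group N8, the hydroxyl group made up of O10 and H10, and the methylene carbon C3, which bears an amino group of its own. C3-C7 breaks and C5-C3 forms, taking the aminomethyl group from C7 to C5. The hydroxyl hydrogen crosses in the same step: H10-O10 breaks and O2-H10 forms, taking H10 from O10 to O2. C7-O10 rises to a double bond, and C5-O2 drops to a single bond. The products are acetamide and ethanolamine. In acetamide C7 bears the methyl group, the amino group N8 and the double-bonded oxygen O10. In ethanolamine the new C5-C3 bond joins a two-carbon chain, with C5 bearing O2 as a hydroxyl group and C3 bearing the amino group.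

Counted from the separated molecules: electronic energies, gas phase, geometries from B3LYP-D3(BJ)/def2-SVP throughout. From B3LYP/def2-SVP to B3LYP-D3(BJ)/def2-SVP this step's barrier goes from 52.4 kcal/mol to 46.3 kcal/mol: by -6.1 kcal/mol. Of its class 119 steps are computed alike: for them that move has a median of -6.4 kcal/mol, and eight of ten lie between -8.1 kcal/mol and -5.0 kcal/mol: this step lies inside that span. For a next step computed alike expect the barrier at B3LYP-D3(BJ)/def2-SVP within 1.7 kcal/mol of its barrier at B3LYP/def2-SVP plus the class's median: of the steps counted, eight of ten or more bear that out. If nothing is added, this step's barrier at B3LYP/def2-SVP is 6.1 kcal/mol off the one at B3LYP-D3(BJ)/def2-SVP; adding the median gives 46.0 kcal/mol and leaves 0.3 kcal/mol: within the allowance. The 119 steps counted include this step.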